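Which bonds have to be made and broken in `Fc1ccccc1[C:2]#[N+:6][CH2-:4].Fc1cc(F)cc([C:5]#[N:3])c1>>Fc1cc(F)cc([C:5]2=[N:3][CH2:4][N:6]=[C:2]2c2ccccc2F)c1`, and what does the calculation give for this step?

The step drawn here, read from left to right, is a 1,3-dipolar cycloaddition of a nitrile ylide to a cyano group.

Two bonds have to be made, C2-C5 and C4-N3, and the drawing shows none that breaks. The left side holds two molecules. The ylide is a chain of three atoms: C2 is triple-bonded to N6, which bears a positive formal charge, and N6 is joined to C4, a methylene end with a negative formal charge. C2 is also attached to a phenyl ring that has a fluorine on the ring carbon next to the point of attachment. The second molecule is a phenyl ring bearing a cyano group, with C5 triple-bonded to N3 and a fluorine on each of the two ring positions meta to the carbon that holds C5. The right side holds one uncharged molecule with a five-membered ring of three carbons and two nitrogens. The new bond C2-C5 joins the two carbons that were nitrile carbons on the left, and the new bond C4-N3 places the methylene carbon between the two nitrogens. C5-N3, a triple bond on the left, is a double bond on the right, and C2 is double-bonded to N6 there. The formal charges on N6 and C4 are gone. In the product C2 bears the phenyl ring with one fluorine, C5 bears the ring with two, and C4 bears two hydrogens.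

Each reaction energy is taken between the separate, relaxed molecules of the two sides; both levels are run on one set of geometries, from B3LYP-D3(BJ)/def2-SVP; the energies are electronic, in the gas phase. For this step the calculation gives a reaction energy of -63.2 kcal/mol at B3LYP-D3(BJ)/def2-SVP and of -57.4 kcal/mol at B3LYP-D3(BJ)/def2-TZVP, a shift of +5.8 kcal/mol. Within the class, over 54 counted steps, shifts run from +5.5 kcal/mol to +6.6 kcal/mol in eight cases of ten, with a median of +6.1 kcal/mol; this step, not one of those counted, lies inside that span. On a further step of the class, the reaction energy at B3LYP-D3(BJ)/def2-TZVP is estimated as the one at B3LYP-D3(BJ)/def2-SVP plus 6.1 kcal/mol, with a margin of 0.6 kcal/mol, that span's farthest reach from its median; the margin tells how well the one level can stand in for the other in this class, not how accurate either is. On this step: -63.2 kcal/mol plus 6.1 kcal/mol gives -57.1 kcal/mol; the calculation at B3LYP-D3(BJ)/def2-TZVP has -57.4 kcal/mol, 0.3 kcal/mol away, inside the margin; the rule aside, 5.8 kcal/mol separates the value at B3LYP-D3(BJ)/def2-SVP from the value at B3LYP-D3(BJ)/def2-TZVP. On the same geometries the more reliable ωB97M-V/def2-TZVP gives this step a reaction energy of -67.1 kcal/mol.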